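`C/[N:1]=[C:9](\C)[O:3][c:8]1ccc(-c2ncco2)cc1`

Bonds to account for: C8-N1 and C8-O3, with O3-C9 and C9-N1 alongside them, all in this one reaction: `C/[N:1]=[C:9](\C)[O:3][c:8]1ccc(-c2ncco2)cc1>>C[N:1]([C:9](C)=[O:3])[c:8]1ccc(-c2ncco2)cc1`. As drawn, from left to right, this step is a Chapman rearrangement.

Going through it atom by atom, for later me. Left side: the reactant is one neutral molecule, an aryl imidate. N1 carries a methyl group and is double-bonded to C9. C9 carries a second methyl group and is single-bonded to O3. O3 is single-bonded to C8 as well, and C8 is a carbon of a benzene ring. Para to C8 on that ring sits an oxazole, a five-membered ring with one nitrogen and one oxygen, joined to the benzene ring through the carbon between those two ring heteroatoms. Both ring carbons next to C8 carry hydrogen.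

Right side: the product is again one neutral molecule with the same atoms, now a tertiary amide. N1 carries three carbons: its methyl group, C9 and C8. C9 keeps its methyl group and is double-bonded to O3, and O3 has no other bond.

Now the changes, one at a time. C8-N1 forms. C8-O3 breaks. O3-C9 rises to a double bond. C9-N1 drops to a single bond. That makes one bond formed, one broken and two that change order, all in the same step. Only four atoms carry these changes: C8, O3, C9 and N1. The benzene ring, with the oxazole still on it, goes with C8: it starts on O3 and ends on N1.

What the reacting atoms bear, as drawn: C8 is a ring carbon with the para oxazole across from it, N1 has a methyl group, C9 has a methyl group, and O3 has only C8 and C9 as neighbours in the reactant. Both methyl groups stay where they are from reactant to product.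

Counted from the minimum at the reactant end of the path, the energies are electronic, at B3LYP-D3(BJ)/def2-SVP in the gas phase; how far a bond has come is measured by the share made of its change in Wiberg bond order from end to end of the path. The step has a barrier of 38.7 kcal/mol and a reaction energy of -18.8 kcal/mol. The saddle point in numbers: C8-N1 1.79 Å (bond order 0.54) and C8-O3 1.66 Å (bond order 0.61). On the mean the two forming and breaking bonds have come 45% of their way at the saddle point; the 111 steps of its class computed alike show a median of 46%, eight of ten between 45% and 47%: this step lies at the lower edge of that span, within a point of its end. Up to a reaction energy of -18.7 kcal/mol, their median, these steps make up the more downhill half, with saddle points at a median of 46%; the other half at 46%: within a point of each other: in this class the two halves do not part; this step is of the more downhill half. Beside two other classes computed alike, from the most downhill on, each with its median reaction energy and the median of how far the bonds have come at its saddle points: a diimide reduction of an alkyne, 68 steps: -89.5 kcal/mol, 15%; this step's class, 111 steps: -18.7 kcal/mol, 46%; a 1,3-shift of a silyl group from nitrogen to oxygen, 75 steps: +4.7 kcal/mol, 50%. A next step of this step's class has one point to allow for around the class's median: eight of ten or more of its steps keep within that.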